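We write the step on the board: `CO[C@@]1(/C=C/C(C)(C)O)O[C@H]2CC(C)=CC(=O)[C@H]2[C@@]1(C)[OH:3].CN(C)c1cc[n+:9]([C:5](C)=O)cc1.CC(=O)[O-:7]>>CO[C@@]1(/C=C/C(C)(C)O)O[C@H]2CC(C)=CC(=O)[C@H]2[C@@]1(C)[O:3][C:5](C)=O.CC(=O)[OH:7].CN(C)c1cc[n:9]cc1`. What happens here is an acyl transfer from an acyl pyridinium ion to an alcohol, with a carboxylate taking the proton. In the substrate O3 carries H3 and sits on a ring carbon that also bears a methyl group. A second hydroxyl group stands at the end of the side chain, and it bears no label. C5 is the acetyl carbon, bonded to N9 of the pyridinium ring, and N9 carries the formal positive charge. O7 is the negatively charged oxygen of the acetate. Between the two sides of the arrow O3-C5 forms, H3-O7 forms, C5-N9 breaks and O3-H3 breaks.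

Let us begin with a forecast. The forecaster saw the drawings, the bonds that change, the method and what was asked, and no number. The forecaster reasoned that in the gas phase the reactants should lie as a tightly bound ion pair. It reasoned that the barrier would have to pay for partly giving up that contact. The forecaster judged that the barrier should exceed that of a primary alcohol because of hindrance at the tertiary oxygen O3. The forecaster argued that charge neutralisation should act as a strong driving force against that cost. Turning to geometry, the forecaster reasoned that acetate should be a much stronger base in the gas phase than O3 once that oxygen begins to bond to a cationic carbon. The forecaster therefore expected H3 to sit closer to O7 than to O3 at the saddle. The forecaster pictured C5 as nearly tetrahedral there, and it expected O3-C5 to be partly formed and longer than a normal single bond.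

Now we turn to the calculation. Both geometries and energies come from OrbMol v2 (a neural network potential). The potential aims to copy ωB97M-V with def2-TZVPD. A small network taught on like steps at the potential's target DFT level adjusted the electronic energies and left the geometries unchanged. Counting starts at the reactant-side minimum, in gas-phase electronic energy; at the reactant end the molecules lie together as a single complex. For this step we write down a 12.7 kcal/mol barrier. The blind guess of 13.0 kcal/mol for the barrier lay 0.3 kcal/mol too high. Beside it goes a reaction energy of -7.8 kcal/mol from the first minimum to the last, with the products still together as one complex. Just one starting arrangement and conformer of the partners was followed.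

Next we go through the bonds. GFN2-xTB gave the bond orders, of Wiberg's kind. At the pyridinium nitrogen we write down C5-N9 at 1.45 Å at the reactant end of the path. The saddle point shows C5-N9 at 1.52 Å at the saddle point and C5-N9 with a bond order of 0.83. For the hydroxyl group of the substrate we have O3-H3 of length 1.00 Å at the reactant end. The computed saddle point has O3-H3 at 1.48 Å at the saddle point and O3-H3 with a bond order of 0.16.

Now we take the ester bond at the acetyl carbon, where the calculation yields O3-C5 of length 1.36 Å in the path's last minimum. The saddle point carries O3-C5 with a bond order of 0.32 in the transition structure and O3-C5 at 1.98 Å at the transition state. The forecast of 1.70 Å for O3-C5 was 0.28 Å too short.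

The remaining bond belongs to the acetic acid, with H3-O7 of length 0.99 Å at the path's product end. In the optimised saddle point we find H3-O7 with a bond order of 0.67 at the transition state and H3-O7 at 1.05 Å in the transition state. The guess of 1.15 Å for H3-O7 came out 0.10 Å too long. The electronic energies contain no zero-point energy, and a hydrogen moves in this step. A hydrogen bond that is not drawn joins the former H3 to a carbonyl oxygen (four bonds from O3) at the end. The path ends with the pyridine off the carbon, and a shallow adduct in between cannot be ruled out at the reference level.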